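Look at the two molecules in `COC(C[C:2]#[CH:5])OC.C1CO[BH:9]O1>>COC(C/[CH:2]=[CH:5]/[B:9]1OCCO1)OC`. What sits on the reacting atoms? C5 is the end of a carbon-carbon triple bond and carries one hydrogen. C2, the other end of that triple bond, carries a methylene group, and next to that methylene stands a carbon with two methoxy groups. In the other molecule, B9 carries H9 and two oxygen atoms of a ring. Which bonds change as drawn? C5-B9 forms, C2-H9 forms, and B9-H9 breaks. On the right, C5 and C2 share a double bond.

The step drawn here, read from left to right, is a hydroboration of an alkyne by a free monomeric borane, boron and hydrogen adding to one side over four centres.

How high is the saddle point of this step? And what happens to that height when you change what you count? You need one convention before any number: unless something else is named, barriers are counted from the separated molecules and given in electronic energy, in the gas phase, at ωB97M-V/def2-TZVP//B3LYP-D3(BJ)/def2-SVP. On that footing the step has a 33.5 kcal/mol barrier at ωB97M-V/def2-TZVP//B3LYP-D3(BJ)/def2-SVP in the gas phase, in electronic energy, above the separated molecules.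

Now walk through the kinds of energy. Zero-point energy is the vibrational energy that every molecule keeps even in its lowest state. Put it in and you reach a 33.4 kcal/mol barrier at ωB97M-V/def2-TZVP//B3LYP-D3(BJ)/def2-SVP in the gas phase, in electronic energy with zero-point energy, above the separated molecules. Next comes a 33.0 kcal/mol barrier at ωB97M-V/def2-TZVP//B3LYP-D3(BJ)/def2-SVP in the gas phase, in enthalpy, above the separated molecules. And free energy? The calculation finds a 45.3 kcal/mol barrier at ωB97M-V/def2-TZVP//B3LYP-D3(BJ)/def2-SVP in the gas phase, in free energy (harmonic, 1 atm), above the separated molecules. What about the low modes? Their treatment brings you to a 46.2 kcal/mol barrier at ωB97M-V/def2-TZVP//B3LYP-D3(BJ)/def2-SVP in the gas phase, in free energy (low modes after Grimme, 1 atm), above the separated molecules. And the standard state? Change it and you read a 43.5 kcal/mol barrier at ωB97M-V/def2-TZVP//B3LYP-D3(BJ)/def2-SVP in the gas phase, in free energy (harmonic, 1 M), above the separated molecules. Change both and you have a 44.3 kcal/mol barrier at ωB97M-V/def2-TZVP//B3LYP-D3(BJ)/def2-SVP in the gas phase, in free energy (low modes after Grimme, 1 M), above the separated molecules.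

From where do you count? So far the zero has been the separated molecules. The two molecules also form a complex, and from that zero the step has a 39.8 kcal/mol barrier at ωB97M-V/def2-TZVP//B3LYP-D3(BJ)/def2-SVP in the gas phase, in electronic energy, above the complex of the two partners. The same zero also carries a 40.7 kcal/mol barrier at ωB97M-V/def2-TZVP//B3LYP-D3(BJ)/def2-SVP in the gas phase, in free energy (harmonic, 1 M), above the complex of the two partners. How far apart do the two zeros lie? Counted from the complex of the two partners the barrier in electronic energy at B3LYP-D3(BJ)/def2-SVP in the gas phase is 9.2 kcal/mol higher than counted from the separated molecules. One caution: in a basis of this size each partner borrows the other's basis functions once the two are close, which lowers the complex and the transition state by a few kcal/mol against the separated molecules (basis-set superposition).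

Where does the step lead? The path ends with a -42.5 kcal/mol reaction energy at ωB97M-V/def2-TZVP//B3LYP-D3(BJ)/def2-SVP in the gas phase, in electronic energy, between the minima at the two ends of the path. A second calculation gives a -43.8 kcal/mol reaction energy at B3LYP-D3(BJ)/def2-SVP in the gas phase, in electronic energy, between the minima at the two ends of the path.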